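`[H]/[N:5]=[N:8]\C[CH:2](C)[CH:4](C)[NH2:3]`

A: Start with the ring of six reacting atoms at the saddle point: H3, N3, C4, C2, N8, N5. Everything that changes in `[H]/[N:5]=[N:8]\C[CH:2](C)[CH:4](C)[NH2:3]` happens along that loop.

B: Walk me round it.

A: N3 carries H3 as an amine hydrogen. N3 is bonded to C4, C4 to C2, and C2 reaches N8 through one methylene carbon that stays outside the loop. N8 is double-bonded to N5. H3-N3 breaks and N5-H3 forms, so the hydrogen passes from the amine nitrogen to the terminal nitrogen of the diazene. C2-C4 breaks, which cuts the chain into two fragments. C2-N8 forms.

B: And the bonds that stay but change character?

A: C4-N3 rises to a double bond, giving the imine `[H]/N=C/C`. N8-N5 drops to a single bond. C2, the methylene carbon and N8 then make up a three-membered ring, and N8 bears the new amino group: `CC1CN1N`.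

B: Two bonds break, two form, all in the same step. How high is the barrier for that, and what does the step cost from end to end?

A: A convention before any value: energies are given in electronic energy at B3LYP-D3(BJ)/def2-SVP in the gas phase, unless something else is named, and a barrier is counted from the minimum at the reactant end of the path. That is also the level at which the saddle point and the minima on both sides were optimised; the other levels are single points on those geometries.

B: Then the barrier at all three levels, please.

A: In the calculation, on the geometries optimised at B3LYP-D3(BJ)/def2-SVP, the saddle point's and those of the minima on both sides, the barrier in electronic energy above the minimum at the reactant end of the path in the gas phase comes to 66.6 kcal/mol at B3LYP-D3(BJ)/def2-SVP, 77.8 kcal/mol at M06-2X/def2-TZVP and 79.6 kcal/mol at ωB97M-V/def2-TZVP.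

B: What is the shift against the geometry's own level?

A: Here going from B3LYP-D3(BJ)/def2-SVP to M06-2X/def2-TZVP//B3LYP-D3(BJ)/def2-SVP, in electronic energy in the gas phase, raises the barrier, counted from the minimum at the reactant end of the path, by 11.1 kcal/mol.

B: And for the remaining level?

A: There going from B3LYP-D3(BJ)/def2-SVP to ωB97M-V/def2-TZVP//B3LYP-D3(BJ)/def2-SVP, in electronic energy in the gas phase, raises the barrier, counted from the minimum at the reactant end of the path, by 12.9 kcal/mol.

B: Now the reaction energy. What does the geometry's own level give?

A: The two ends of the path are separated by a reaction energy in electronic energy between the minima at the two ends of the path at B3LYP-D3(BJ)/def2-SVP in the gas phase that comes to 25.3 kcal/mol.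

B: The same quantity from the single points?

A: One single point yields a reaction energy in electronic energy between the minima at the two ends of the path at M06-2X/def2-TZVP//B3LYP-D3(BJ)/def2-SVP in the gas phase that comes to 23.8 kcal/mol.

B: And the other?

A: It comes with a reaction energy in electronic energy between the minima at the two ends of the path at ωB97M-V/def2-TZVP//B3LYP-D3(BJ)/def2-SVP in the gas phase that comes to 25.6 kcal/mol.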